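In `C[C@@H:9]1[CH:2]=[C:3](c2ccco2)[CH2:7][C:5]1=[O:4]>>C/[CH:9]=[CH:2]/[C:3](c1ccco1)=[CH2:7].[C-:5]#[O+:4]`, two bonds have to be broken: C9-C5 and C7-C5. No bond has to be made between atoms that were apart.

The step drawn here, read from left to right, is a cheletropic loss of carbon monoxide from a cyclic ketone to a diene.

What is the reactant? It is a five-membered ring of C9, C2, C3, C7 and C5. C5 is the carbonyl carbon: it is double-bonded to O4 and has C9 and C7 as its ring neighbours. C2 and C3 share the carbon-carbon double bond of the ring. C9 carries a methyl group and one hydrogen, and it is a stereocentre as drawn. C2 carries one hydrogen. C3 carries a furan ring, joined through the carbon next to the furan oxygen. C7 is a methylene group between C3 and C5. None of the six bonds that change lies in the furan ring or the methyl group.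

What leaves the ring? C5 and O4 leave as `[C-:5]#[O+:4]`, drawn with a negative charge on C5 and a positive charge on O4. C9-C5 breaks. C7-C5 breaks. C5-O4 rises to a triple bond.

What becomes of the four ring atoms that stay? C9-C2 rises to a double bond. C3-C7 rises to a double bond. C2-C3 drops to a single bond. The ring is gone: `[CH2:7]=[C:3](/[CH:2]=[CH:9]/C)c1ccco1` is an open chain, with the methyl group on C9 drawn trans to C3 across the new double bond, a terminal methylene at C7, and the furan ring still on C3. C9 is a stereocentre no longer.

Electronic energies in the gas phase, barriers from the reactant at its lowest located minimum; both levels on geometries from B3LYP-D3(BJ)/def2-SVP.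

-3.6 kcal/mol: by so much this step's barrier moves from B3LYP-D3(BJ)/def2-SVP, 52.3 kcal/mol, to B3LYP-D3(BJ)/def2-TZVP, 48.7 kcal/mol. Of its class 378 steps are computed alike: for them that move has a median of -3.5 kcal/mol, and eight of ten lie between -4.0 kcal/mol and -2.7 kcal/mol: this step lies inside that span. A next step of this class computed alike: its barrier at B3LYP-D3(BJ)/def2-SVP plus the class's median, give or take 0.8 kcal/mol, is what to expect at B3LYP-D3(BJ)/def2-TZVP: it held in eight of ten or more of these steps. Tried on this step: 48.8 kcal/mol expected, 48.7 kcal/mol found at B3LYP-D3(BJ)/def2-TZVP: off by 0.1 kcal/mol, inside the allowance.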